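Two bonds have to break in `CC(C)=[C:4]1[O:1][C:3](=O)[C@H:9]1C(=O)C(F)(F)F>>CC(C)=[C:4]=[O:1].O=C(C(F)(F)F)[CH:9]=[C:3]=O`: C9-C4 and C3-O1. The bonds C9-C3 and O1-C4 each rise to a double bond, between atoms that are joined from the outset. The drawn starting material holds a four-membered ring with one oxygen in it. On that ring, C3 bears the carbonyl oxygen, C4 is joined by a double bond to the carbon with the two methyl groups, and C9 bears a hydrogen and a carbonyl group carrying the trifluoromethyl group. Cutting across the ring gives `CC(C)=[C:4]=[O:1]` from the C4 and O1 side and `O=[C:3]=[CH:9]C(=O)C(F)(F)F` from the C9 and C3 side. The step drawn here, read from left to right, is a [2+2] cycloreversion of a 4-alkylidene beta-lactone to two ketenes.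

The saddle point is s-cis: the non-reacting carbonyl group on C9 has its oxygen on the same side of its bond to C9 as the forming double bond C9-C3. This saddle point and the minima on both sides were optimised at B3LYP-D3(BJ)/def2-SVP, in the gas phase. Every other level here is a single point on those optimised structures.

How high does the saddle point stand above the ring compound? Where do the two ketenes come out? And what numbers does each of the other levels put on the same structures? Barriers are counted from the reactant at its lowest located minimum; unless something else is named they are given in electronic energy, in the gas phase, at B3LYP-D3(BJ)/def2-SVP.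

At the level that supplied the structures, the calculation gives a barrier of 50.6 kcal/mol in electronic energy above the reactant at its lowest located minimum at B3LYP-D3(BJ)/def2-SVP in the gas phase. The other side of the step comes with a reaction energy in electronic energy between the separate, relaxed molecules of the two sides at B3LYP-D3(BJ)/def2-SVP in the gas phase that comes to 23.3 kcal/mol.

Start the other levels here: for the saddle point the first of them has a barrier of 49.7 kcal/mol in electronic energy above the reactant at its lowest located minimum at B3LYP/6-31G(d)//B3LYP-D3(BJ)/def2-SVP in the gas phase. The ketene side comes with a reaction energy in electronic energy between the separate, relaxed molecules of the two sides at B3LYP/6-31G(d)//B3LYP-D3(BJ)/def2-SVP in the gas phase that comes to 18.6 kcal/mol. Set against B3LYP-D3(BJ)/def2-SVP, B3LYP/6-31G(d)//B3LYP-D3(BJ)/def2-SVP moves the barrier, counted from the reactant at its lowest located minimum, by 0.9 kcal/mol, which counts as about the same, both in electronic energy in the gas phase.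

Now stay with the basis set of the optimisation: here the saddle point has a barrier of 55.9 kcal/mol in electronic energy above the reactant at its lowest located minimum at PBE0-D3(BJ)/def2-SVP//B3LYP-D3(BJ)/def2-SVP in the gas phase. For the two ketenes the entry is a reaction energy in electronic energy between the separate, relaxed molecules of the two sides at PBE0-D3(BJ)/def2-SVP//B3LYP-D3(BJ)/def2-SVP in the gas phase that comes to 30.7 kcal/mol. Set against B3LYP-D3(BJ)/def2-SVP, PBE0-D3(BJ)/def2-SVP//B3LYP-D3(BJ)/def2-SVP raises the barrier, counted from the reactant at its lowest located minimum, by 5.3 kcal/mol, both in electronic energy in the gas phase.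

Another level on the same basis set assigns a barrier of 58.5 kcal/mol in electronic energy above the reactant at its lowest located minimum at ωB97X-D/def2-SVP//B3LYP-D3(BJ)/def2-SVP in the gas phase. The products carry a reaction energy in electronic energy between the separate, relaxed molecules of the two sides at ωB97X-D/def2-SVP//B3LYP-D3(BJ)/def2-SVP in the gas phase that comes to 28.5 kcal/mol. Set against B3LYP-D3(BJ)/def2-SVP, ωB97X-D/def2-SVP//B3LYP-D3(BJ)/def2-SVP raises the barrier, counted from the reactant at its lowest located minimum, by 7.9 kcal/mol, both in electronic energy in the gas phase.

Two levels remain, and the first of them gives the saddle point a barrier of 56.8 kcal/mol in electronic energy above the reactant at its lowest located minimum at M06-2X/6-31G(d)//B3LYP-D3(BJ)/def2-SVP in the gas phase. Its ketene side shows a reaction energy in electronic energy between the separate, relaxed molecules of the two sides at M06-2X/6-31G(d)//B3LYP-D3(BJ)/def2-SVP in the gas phase that comes to 29.0 kcal/mol. Set against B3LYP-D3(BJ)/def2-SVP, M06-2X/6-31G(d)//B3LYP-D3(BJ)/def2-SVP raises the barrier, counted from the reactant at its lowest located minimum, by 6.2 kcal/mol, both in electronic energy in the gas phase.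

The final level assigns the saddle point a barrier of 53.9 kcal/mol in electronic energy above the reactant at its lowest located minimum at M06-2X/6-311+G(d,p)//B3LYP-D3(BJ)/def2-SVP in the gas phase. Its ketene side shows a reaction energy in electronic energy between the separate, relaxed molecules of the two sides at M06-2X/6-311+G(d,p)//B3LYP-D3(BJ)/def2-SVP in the gas phase that comes to 22.2 kcal/mol. Set against B3LYP-D3(BJ)/def2-SVP, M06-2X/6-311+G(d,p)//B3LYP-D3(BJ)/def2-SVP raises the barrier, counted from the reactant at its lowest located minimum, by 3.3 kcal/mol, both in electronic energy in the gas phase.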